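Let us begin with what the forecaster had in front of it: the two structures, the bonds that change, the level, the medium and the question asked. It had no number from the calculation, neither an energy nor a distance nor a charge. We write the step on the board the same way: `Fc1ccc([C@@H:5]([CH:9]=[CH2:6])[O:1][C:4](C(F)(F)F)=[NH:7])cc1>>Fc1ccc(/[CH:5]=[CH:9]\[CH2:6][NH:7][C:4](C(F)(F)F)=[O:1])cc1`.

The step drawn here, read from left to right, is a [3,3]-sigmatropic rearrangement of an allylic imidate to an amide (the Overman type).

Let us read the left side atom by atom. C5 carries the fluorophenyl ring, O1 and the vinyl group C9-C6, with C6 as its methylene end. O1 joins C5 to C4, and C4 bears the trifluoromethyl group and a double bond to N7. On the right side N7 sits on C6, C4 has its double bond to O1, and the double bond of the chain stands between C5 and C9. Six bonds change. N7-C6 forms and O1-C5 breaks. C4-O1 rises to a double bond and N7-C4 drops to a single bond. C5-C9 rises to a double bond and C9-C6 drops to a single bond. We have three questions for the board: how high is the barrier, how long are the two partial bonds at the transition state, and where does that transition state sit along the path?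

The forecaster reasoned that positive character would build at C5 as the carbon-oxygen bond lengthens, and that the fluorophenyl ring would delocalize it. Cleavage should then run ahead of bond formation. The forecaster argued that the trifluoromethyl group on C4 would pull electron density from the imidate. That pull should make the oxygen a good leaving group and leave the nitrogen a nucleophile of limited strength. The forecaster expected the unsubstituted terminal carbon C6 to offer easy access to the attacking nitrogen. The amide carbonyl developing on O1 should add a strong pull toward the product, and the forecaster thought that this pull would lower the barrier. The forecaster concluded with one figure for the barrier and one figure for each of the two partial bonds. It expected N7-C6 to be the longer of the two at the transition state. The forecaster judged that both bonds would be partly made or broken at that point, and it concluded that the transition state would be central along the path.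

Now we open the calculation. Energies are given in electronic energy at ωB97X-D/def2-TZVP//B3LYP-D3(BJ)/def2-SVP in the gas phase, unless something else is named, and a barrier is counted from the minimum at the reactant end of the path.

We take the climb from `C=C[C@@H](OC(=N)C(F)(F)F)c1ccc(F)cc1` to the saddle point. The calculation gives a 35.6 kcal/mol barrier in electronic energy above the minimum at the reactant end of the path at ωB97X-D/def2-TZVP//B3LYP-D3(BJ)/def2-SVP in the gas phase. The blind forecast of 25.0 kcal/mol for the barrier in electronic energy above the minimum at the reactant end of the path at ωB97X-D/def2-TZVP//B3LYP-D3(BJ)/def2-SVP in the gas phase was 10.6 kcal/mol too low.

For the step as a whole we have a reaction energy of -19.6 kcal/mol in electronic energy between the minima at the two ends of the path at ωB97X-D/def2-TZVP//B3LYP-D3(BJ)/def2-SVP in the gas phase. The path has a single stage. At the transition state the reacting atoms O1, C4, N7, C6, C9 and C5 form a ring of six atoms, a chair.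

On to the geometry. The breaking bond starts from an O1-C5 distance of 1.46 Å at the reactant end of the path. In the optimised saddle structure we then find an O1-C5 distance of 2.06 Å at the transition state. The forecast of 2.10 Å for O1-C5 was 0.04 Å too long, which counts as a hit.

On the nitrogen side the same structure has an N7-C6 distance of 2.33 Å. The forecast of 2.25 Å for N7-C6 was 0.08 Å too short, which counts as a hit. For comparison, the finished bond has an N7-C6 distance of 1.45 Å at the product end of the path.

One convention before we go on: the charges are IAO charges and the bond orders are of Wiberg's kind, in the IAO basis, at B3LYP-D3(BJ)/def2-SVP. The two bonds that form and break show a bond order of 0.23 for N7-C6 at the transition state and a bond order of 0.31 for O1-C5. Around C4 the computed structure has a bond order of 1.39 for C4-O1 and a bond order of 1.57 for N7-C4. Along the carbon chain we write down a bond order of 1.34 for C5-C9 and a bond order of 1.59 for C9-C6.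

The two heteroatoms come next. Oxygen carries -0.33 e on O1 at the reactant end of the path against -0.46 e on O1 at the transition state. Nitrogen carries -0.48 e on N7 at the reactant end of the path against -0.46 e on N7 at the transition state.

How far has each bond come? N7-C6 has covered 24% of the way to its product bond order, and O1-C5 has covered 64% of the way to its product bond order. Along the path N7-C6 lags behind O1-C5, and the calculation puts a synchronicity of 0.54 at the transition state on this pair. The two forming and breaking bonds have made 44% of their change in bond order on average at the transition state.

As to where the saddle point stands along the path, the blind forecast that the transition state would be central holds: this is a central transition state.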